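What happens when `CC#[N+][S-]` meets `C=C(C)c1cccnc1`: which alkene carbon bonds to sulfur, and how high is the barrier each way?

Good question, and we can begin with nothing but the drawings. Take the first molecule, labelled `C[C:5]#[N+:2][S-:8]`. Its carbon C5 carries a methyl group and is triply bonded to N2, which bears a formal positive charge. N2 is also bonded to S8, the atom with the formal negative charge. C5 and S8 are the two ends of this three-atom chain, and they are the atoms that will bond to the alkene. Now the second molecule, `C[C:3](c1cccnc1)=[CH2:7]`. Its double bond joins C3 and C7. C3 carries two groups, a methyl group and a pyridine ring, while C7 is a methylene end that carries hydrogens alone.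

The chain has two different ends and the alkene has two different carbons, so there are two ways to join the molecules. One path goes by the name substituted carbon at carbon. On it, C5-C3 and S8-C7 form, as in `C[C:5]#[N+:2][S-:8].C[C:3](c1cccnc1)=[CH2:7]>>C[C:5]1=[N:2][S:8][CH2:7][C@@:3]1(C)c1cccnc1`. The other goes by the name substituted carbon at sulfur. On it, C5-C7 and S8-C3 form, as in `C[C:5]#[N+:2][S-:8].C[C:3](c1cccnc1)=[CH2:7]>>C[C:5]1=[N:2][S:8][C@:3](C)(c2cccnc2)[CH2:7]1`. On either path C3-C7 drops to a single bond and C5-N2 drops to a double bond. Both products, `C[C:5]1=[N:2][S:8][CH2:7][C@@:3]1(C)c1cccnc1` and `C[C:5]1=[N:2][S:8][C@:3](C)(c2cccnc2)[CH2:7]1`, hold a five-membered ring. What differs is the neighbour of the carbon with the methyl group and the pyridine ring: C5 in one product, S8 in the other.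

What might one guess from this alone? A forecaster saw these structures and no numbers. The forecaster reasoned that C5 would be the electron-poor end of the chain and that C7 would be the electron-rich alkene carbon. The forecaster argued that these two should pair. It reasoned that C3 would be the carbon able to bear partial positive charge, and that S8 should pair with it. The forecaster judged that a short bond from C5 to C3 would be awkward to make between two substituted carbons, and that the long bond from S8 would relieve that. The forecaster expected that both arguments would act in one direction, and that the substituted carbon at sulfur path would have the lower barrier by a clear gap.

Now the energies. What follows is electronic energy at ωB97M-V/def2-TZVP on geometries from B3LYP-D3(BJ)/def2-SVP in the gas phase wherever nothing else is named, with each barrier counted from the separated molecules. The blind forecast that the substituted carbon at sulfur path would have the lower barrier does not hold: the barrier in electronic energy above the separated molecules at ωB97M-V/def2-TZVP//B3LYP-D3(BJ)/def2-SVP in the gas phase on the substituted carbon at sulfur path, 9.9 kcal/mol, is higher than that on the substituted carbon at carbon path, 8.6 kcal/mol. On the size of the gap, the blind forecast of 3.0 kcal/mol for the gap by which the substituted carbon at sulfur path would lie below the other, both barriers taken in electronic energy above the separated molecules at ωB97M-V/def2-TZVP//B3LYP-D3(BJ)/def2-SVP in the gas phase, came out 4.3 kcal/mol too large.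

With those barriers in hand, go back and look at the two saddle points themselves. To follow each bond on its way to the product, note that bond orders are Wiberg bond orders in the IAO basis, at B3LYP-D3(BJ)/def2-SVP. Along the substituted carbon at carbon path, the saddle point shows lengths of 2.28 Å for C5-C3 and 2.58 Å for S8-C7 at the transition state of the substituted carbon at carbon path. There C5-C3 stands at 29% of its change in bond order, and S8-C7 stands at 34% of its change in bond order. Turning to the substituted carbon at sulfur path, the saddle point has lengths of 2.18 Å for C5-C7 and 2.94 Å for S8-C3 at the transition state of the substituted carbon at sulfur path. Here C5-C7 stands at 31% of its change in bond order, and S8-C3 stands at 21% of its change in bond order. The transition state is early in both paths.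

Now the products. The reaction energy in electronic energy between the separate, relaxed molecules of the two sides at ωB97M-V/def2-TZVP//B3LYP-D3(BJ)/def2-SVP in the gas phase on the substituted carbon at sulfur path, -48.0 kcal/mol, and that on the substituted carbon at carbon path, -47.7 kcal/mol, are about the same.

Set the two barriers side by side once more. The substituted carbon at carbon path is favoured over the substituted carbon at sulfur path, of the paths computed. In numbers, the barrier in electronic energy above the separated molecules at ωB97M-V/def2-TZVP//B3LYP-D3(BJ)/def2-SVP in the gas phase of the substituted carbon at carbon path lies 1.3 kcal/mol below that of the substituted carbon at sulfur path. The levels tried divide on this verdict. The barrier in electronic energy above the separated molecules at B3LYP-D3(BJ)/def2-SVP in the gas phase on the substituted carbon at sulfur path, 3.7 kcal/mol, and that on the substituted carbon at carbon path, 4.1 kcal/mol, are about the same.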